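How far does the barrier for this azide and this alkene differ from one level of theory to the next?

Let us begin with the drawn step, `COC(=O)[N:7]=[N+:4]=[N-:5].CC(=O)O[CH:1]=[CH2:6]>>COC(=O)[N:7]1[N:4]=[N:5][C@@H:1](OC(C)=O)[CH2:6]1`, and name the bonds. N7-C6 and N5-C1 are the new bonds, so two bonds form. N7-N4 drops to a single bond, and C6-C1 drops to a single bond. Nothing in the drawing breaks outright, and N4-N5 is drawn as a double bond on both sides of the arrow.

Now read the groups. N7 carries the ester group, C1 carries the acetate oxygen, and C6 is a methylene end. In the azide, N4 bears the formal plus charge and N5 the formal minus charge, while the product bears neither charge. The product is a ring of five atoms, joined in the sequence N7, N4, N5, C1, C6.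

The step drawn here, read from left to right, is a 1,3-dipolar cycloaddition of an azide to an alkene.

At the saddle point of this step the reacting atoms form a ring of five atoms. That saddle point and the minima on both sides were optimised at B3LYP-D3(BJ)/def2-SVP, in the gas phase. Every other level below is a single point on those same geometries. The structures stay as they are, and the level of the energy changes. Two questions are open. How high is the barrier at each level, and how large is the shift against the level of the geometry? And what does the reaction energy come to at each of them?

We need a common convention for the energies. The level is B3LYP-D3(BJ)/def2-SVP in the gas phase, the energies are given in electronic energy and a barrier is counted from the separated molecules, unless something else is named.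

Start at home. The calculation gives the step a 16.1 kcal/mol barrier at B3LYP-D3(BJ)/def2-SVP in the gas phase, in electronic energy, above the separated molecules. The step as a whole has a reaction energy of -28.3 kcal/mol at B3LYP-D3(BJ)/def2-SVP in the gas phase, in electronic energy, between the separate, relaxed molecules of the two sides. Keep these two numbers in view as the reference for what comes next.

Now hold the geometries and turn to M06-2X/6-311+G(d,p). Its single point on those geometries yields a 21.6 kcal/mol barrier at M06-2X/6-311+G(d,p)//B3LYP-D3(BJ)/def2-SVP in the gas phase, in electronic energy, above the separated molecules. For the step as a whole it yields a reaction energy of -31.1 kcal/mol at M06-2X/6-311+G(d,p)//B3LYP-D3(BJ)/def2-SVP in the gas phase, in electronic energy, between the separate, relaxed molecules of the two sides. How large is the shift against the reference? In electronic energy in the gas phase, the change from B3LYP-D3(BJ)/def2-SVP to M06-2X/6-311+G(d,p)//B3LYP-D3(BJ)/def2-SVP raises the barrier, counted from the separated molecules, by 5.5 kcal/mol.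

Next in line is ωB97X-D/6-311+G(d,p), with the same basis set and another functional. What does the saddle point cost here? The step carries a 22.7 kcal/mol barrier at ωB97X-D/6-311+G(d,p)//B3LYP-D3(BJ)/def2-SVP in the gas phase, in electronic energy, above the separated molecules. Its two sides are separated by a reaction energy of -31.3 kcal/mol at ωB97X-D/6-311+G(d,p)//B3LYP-D3(BJ)/def2-SVP in the gas phase, in electronic energy, between the separate, relaxed molecules of the two sides. Measure this against the reference as well: in electronic energy in the gas phase, the change from B3LYP-D3(BJ)/def2-SVP to ωB97X-D/6-311+G(d,p)//B3LYP-D3(BJ)/def2-SVP raises the barrier, counted from the separated molecules, by 6.6 kcal/mol.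

The remaining level, ωB97M-V/def2-TZVP, has another functional and another basis set in its name. Its single point on the same geometries yields a 23.3 kcal/mol barrier at ωB97M-V/def2-TZVP//B3LYP-D3(BJ)/def2-SVP in the gas phase, in electronic energy, above the separated molecules. For the step as a whole there is a reaction energy of -30.7 kcal/mol at ωB97M-V/def2-TZVP//B3LYP-D3(BJ)/def2-SVP in the gas phase, in electronic energy, between the separate, relaxed molecules of the two sides. One shift is left to state, and in electronic energy in the gas phase, the change from B3LYP-D3(BJ)/def2-SVP to ωB97M-V/def2-TZVP//B3LYP-D3(BJ)/def2-SVP raises the barrier, counted from the separated molecules, by 7.2 kcal/mol.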